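`C[C:7]#[N+:6][O-:1].C[C:4]1=[CH:5]CCC1=O`

The ring in which the bonds change has five members: O1, N6 and C7 of the first partner, C4 and C5 of the second. The first partner is `C[C:7]#[N+:6][O-:1]`, a linear unit in which C7 carries a methyl group, N6 bears the formal positive charge and O1 the formal negative one. The second partner is `C[C:4]1=[CH:5]CCC1=O`, a five-membered carbocycle with a keto group; its ring double bond runs from C4, which carries a methyl group and is attached to the carbonyl carbon, to C5, which carries a hydrogen. The product, `C[C:7]1=[N:6][O:1][C@@H:5]2CCC(=O)[C@:4]12C`, holds two fused five-membered rings that share the C4-C5 edge.

Reading the drawn structures side by side gives the inventory of changes. C7-C4 forms, and O1-C5 forms. The triple bond C7-N6 drops to a double bond, and the double bond C4-C5 drops to a single bond. C4 becomes a quaternary centre in the product, bonded to its methyl group, the carbonyl carbon, C5 and C7, while C5 becomes the carbon that bears the ring oxygen.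

Three questions remain open once the structures have been read. How many stages does the path have? Where along it does the transition state lie? And how far has each of the two new bonds come at that point?

Some conventions are needed for what comes next: bond orders are Wiberg bond orders in the IAO basis and charges are IAO charges. As for energies, barriers are counted from the complex of the two partners; unless something else is named they are given in electronic energy, in the gas phase, at B3LYP-D3(BJ)/def2-SVP.

On the count of stages, the calculation finds that the path has a single stage. The place to inspect next is the top of the energy profile, where the two gaps across the five-membered ring of reacting atoms are the quantities of interest. There, 38% into the stretch of the path in which the bonds change, the electronic energy at B3LYP-D3(BJ)/def2-SVP in the gas phase stands at 17.2 kcal/mol above the complex of the two partners; C7-C4 is 2.22 Å long (bond order 0.28), O1-C5 is 2.16 Å long (0.29). On the relative progress of the two closing contacts, O1-C5 and C7-C4 are about equally far along at the transition state. As to location, judged by how far the bond changes have come, the transition state is early.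

The height of this saddle point is available from two treatments of the same geometry. The optimisation itself yields a barrier of 17.2 kcal/mol in electronic energy above the complex of the two partners at B3LYP-D3(BJ)/def2-SVP in the gas phase. A single-point evaluation on that geometry returns a barrier of 19.3 kcal/mol in electronic energy above the complex of the two partners at ωB97M-V/def2-TZVP//B3LYP-D3(BJ)/def2-SVP in the gas phase.

What remains is the product end of the path, where the same two distances and their bond orders are again the things to read, now alongside the energy on the far side of the saddle point. In the computed path, 96% into the stretch of the path in which the bonds change, the electronic energy at B3LYP-D3(BJ)/def2-SVP in the gas phase stands at 20.3 kcal/mol below the complex of the two partners; C7-C4 is 1.60 Å long (bond order 0.89), O1-C5 is 1.59 Å long (0.84).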